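In the step `O(S(=O)(=O)O)[C@H](C[CH:3]=[CH2:5])C[C@H]1C(=CC[C@H]2C(CCC[C@]12C)(C)C)C.C1C(CCCC1)[C:9]#[N+:2][O-:1]>>C1([C@H](C[C@@H](C[C@@H:3]2[CH2:5][C:9](C3CCCCC3)=[N:2][O:1]2)OS(=O)(O)=O)[C@]2(C)[C@@H](CC=1)C(C)(CCC2)C)C`, how far have the two new bonds come at the transition state, and how high does the barrier lie? This is a cycloaddition of a nitrile oxide to a terminal alkene. C5 is the terminal methylene carbon of the alkene. C3, its neighbour, bears one hydrogen and a methylene link to the carbon that carries the sulfate ester group. The substrate also holds a ring double bond, which stays intact in the product. In the nitrile oxide, C9 bears the cyclohexyl ring and is triply bonded to N2, and N2 carries O1, with a formal positive charge on N2 and a formal negative charge on O1. Two bonds form, C5-C9 and C3-O1, and none breaks as drawn. C5-C3 turns into a single bond, and in the product C9-N2 is a double bond. The product carries a new five-membered ring holding one oxygen and one nitrogen. A neural network potential named OrbMol v2 provided both geometries and energies. The potential imitates ωB97M-V/def2-TZVPD. A small network trained on like steps at the potential's target DFT level corrected geometries and energies alike.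

Are the two new bonds equal in length at the transition state? The transition state has lengths of 2.18 Å for C5-C9 and 2.37 Å for C3-O1. How far has each one developed, and what has become of the bonds within the partners? Here GFN2-xTB yielded both the charges and the Wiberg bond orders. For the two new contacts the calculation places a C5-C9 bond order of 0.25 at the saddle point and a C3-O1 bond order of 0.15. Within the partners stand a C5-C3 bond order of 1.70, a C9-N2 bond order of 2.14 and an N2-O1 bond order of 1.30. Which partner gives up charge? The substrate has given up electron density at the transition state, and the cyclohexyl nitrile oxide has taken up electron density at the transition state.

What does this arrangement cost in energy? Throughout, barriers count from the complex of both partners, in gas-phase electronic energy. The computed climb comes to a 21.7 kcal/mol barrier. And what of the product side? The step as drawn has a -38.8 kcal/mol reaction energy between the minima at either end. Only one starting arrangement and conformer of the partners was followed. Not drawn is a hydrogen bond at all three points, from a hydroxyl hydrogen to O1.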